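`C[Si](C)(C)[C:1](=[O:5])[CH:10]=[C:3]=[O:7].[CH2:4]=[O:8]`

A trimethylsilyl group sits on C1, which also carries the oxygen O5 and is joined through C10 to the ketene carbon C3 and its oxygen O7; the partner is formaldehyde, C4 and O8, with only hydrogens on its carbon: `C[Si](C)(C)[C:1](=[O:5])[CH:10]=[C:3]=[O:7].[CH2:4]=[O:8]>>C[Si](C)(C)[C:1]1=[CH:10][C:3](=[O:7])[O:8][CH2:4][O:5]1`. As drawn, from left to right, this step is a [4+2] cycloaddition of an alpha-oxoketene with a carbonyl compound to a 1,3-dioxin-4-one.

What has to be known first is which bonds change. The two new bonds are O5-C4 and C3-O8. C1-C10 rises to a double bond, while O5-C1 drops to a single bond, C10-C3 drops to a single bond and C4-O8 drops to a single bond. The product is a six-membered ring.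

How high should the climb be, judging from the structures alone? The forecaster reasoned that O5 should be nucleophilic toward C4 and that C3 should be strongly electrophilic toward O8. The forecaster argued that both bonds would form in the molecular plane, so the distortion penalty should be small and the barrier low. The forecaster judged that formaldehyde would be an easy partner with no alkyl groups to dampen it. The forecaster expected the trimethylsilyl group neither to block nor to strongly accelerate the step. And how far down should the step lead? The forecaster reasoned that two pi bonds would be traded for two sigma bonds and that a cumulene would give way to a stable cyclic ester.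

What does a height mean at all, before anyone quotes one? What follows is electronic energy at ωB97M-V/def2-TZVP on geometries from B3LYP-D3(BJ)/def2-SVP in the gas phase wherever nothing else is named, with each barrier counted from the separated molecules. The calculation finds a 1.7 kcal/mol barrier in electronic energy above the separated molecules at ωB97M-V/def2-TZVP//B3LYP-D3(BJ)/def2-SVP in the gas phase. As for the height, the blind forecast of 8.0 kcal/mol for the barrier in electronic energy above the separated molecules at ωB97M-V/def2-TZVP//B3LYP-D3(BJ)/def2-SVP in the gas phase lies 6.3 kcal/mol over the calculated value.

Does the answer depend on where the count begins? The same saddle point stands at a 6.9 kcal/mol barrier in electronic energy above the complex of the two partners at ωB97M-V/def2-TZVP//B3LYP-D3(BJ)/def2-SVP in the gas phase.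

A sceptic next asks what the bare electronic figure leaves out. Adding the zero-point term gives a 3.9 kcal/mol barrier in electronic energy with zero-point energy above the separated molecules at ωB97M-V/def2-TZVP//B3LYP-D3(BJ)/def2-SVP in the gas phase. Enthalpy gives a 2.9 kcal/mol barrier in enthalpy above the separated molecules at ωB97M-V/def2-TZVP//B3LYP-D3(BJ)/def2-SVP in the gas phase.

The free energy of activation is the free-energy difference between the saddle point and the starting molecules in their standard state, the quantity on which a rate constant depends. Its harmonic form gives a 15.2 kcal/mol barrier in free energy (harmonic, 1 atm) above the separated molecules at ωB97M-V/def2-TZVP//B3LYP-D3(BJ)/def2-SVP in the gas phase. Going from electronic energy to free energy (harmonic, 1 atm) at B3LYP-D3(BJ)/def2-SVP in the gas phase raises the barrier, counted from the separated molecules, by 13.5 kcal/mol. Does the handling of the low modes matter? The treatment after Grimme gives a 15.5 kcal/mol barrier in free energy (low modes after Grimme, 1 atm) above the separated molecules at ωB97M-V/def2-TZVP//B3LYP-D3(BJ)/def2-SVP in the gas phase. The standard state is the remaining question: the harmonic form has a 13.3 kcal/mol barrier in free energy (harmonic, 1 M) above the separated molecules at ωB97M-V/def2-TZVP//B3LYP-D3(BJ)/def2-SVP in the gas phase, and the treatment after Grimme has a 13.6 kcal/mol barrier in free energy (low modes after Grimme, 1 M) above the separated molecules at ωB97M-V/def2-TZVP//B3LYP-D3(BJ)/def2-SVP in the gas phase.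

Where does the step lead? The step has a reaction energy of -39.3 kcal/mol in electronic energy between the separate, relaxed molecules of the two sides at ωB97M-V/def2-TZVP//B3LYP-D3(BJ)/def2-SVP in the gas phase. The blind forecast of -32.0 kcal/mol for the reaction energy in electronic energy between the separate, relaxed molecules of the two sides at ωB97M-V/def2-TZVP//B3LYP-D3(BJ)/def2-SVP in the gas phase lies 7.3 kcal/mol over the calculated value. The path has a reaction energy of -34.0 kcal/mol in electronic energy between the minima at the two ends of the path at ωB97M-V/def2-TZVP//B3LYP-D3(BJ)/def2-SVP in the gas phase. The same path has a reaction energy of -32.8 kcal/mol in electronic energy between the minima at the two ends of the path at B3LYP-D3(BJ)/def2-SVP in the gas phase.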